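What has to change, bond by bond, on the way from the left side to the right side of `C[C:8](=O)[O:4]/[CH:2]=[N:6]/c1cc(F)cc(F)c1>>C[C:8](=O)[N:6](c1cc(F)cc(F)c1)[CH:2]=[O:4]`?

N6-C8 has to be made, and O4-C8 has to be broken. The step drawn here, read from left to right, is a Mumm rearrangement. Start with the molecule on the left, `C[C:8](=O)[O:4]/[CH:2]=[N:6]/c1cc(F)cc(F)c1`. An acetyl group is joined through its carbonyl carbon C8 to O4, and C8 has no bond to N6 here. O4 is bound by a single bond to C2, which carries one hydrogen and is joined by a double bond to N6. N6 bears a phenyl ring with a fluorine atom at each of the two meta positions. Read along the reacting atoms, this side is the open chain C8, O4, C2, N6, with C8 and N6 at its two ends.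

The molecule on the right is `C[C:8](=O)[N:6]([CH:2]=[O:4])c1cc(F)cc(F)c1`, an imide. Here N6 holds two carbonyl carbons, C8 of the acetyl group and C2 of a formyl group, next to its aryl ring. The new bond N6-C8 joins the two ends of the old chain, and O4-C8 is lost. C2-O4 rises to a double bond, and O4 is now the oxygen of the formyl group. C2-N6 drops to a single bond.

Throughout this class one molecule becomes another; everything here is at B3LYP-D3(BJ)/def2-SVP in the gas phase, the geometries and harmonic frequencies too; the two reaction energies told here are taken between the reactant and the product, each at its lowest located minimum, as the product side's energy less the reactant side's; each species counts as an ideal gas at 1 atm, 298.15 K. A correction of +1.2 kcal/mol leads from this step's reaction energy of -15.2 kcal/mol in electronic energy to -14.0 kcal/mol in free energy. +0.9 kcal/mol is the entropy term by itself: with the count of molecules unchanged, translation carries over and rotation nearly so; the rest of the correction, +0.3 kcal/mol, is zero-point energy and thermal enthalpy. Over 14,077 computed steps of every class in which one molecule becomes another (up to 26 non-hydrogen atoms), the median correction is 0.0 kcal/mol, four in five from -1.7 kcal/mol to +2.8 kcal/mol; where no class is known, nothing is added to the electronic reaction energy; keep a margin of 2.8 kcal/mol. In this one class 147 steps are counted: median correction +1.7 kcal/mol, four fifths of them between +1.0 kcal/mol and +2.3 kcal/mol; the step told here stands inside that range. Knowing the class sharpens the estimate: add 1.7 kcal/mol to the electronic reaction energy of a further step to reach the one in free energy, margin 0.7 kcal/mol, that range's farthest reach from its median; the two margins come from how far the corrections scatter; the error of the level itself is in neither. Worked on this step, the rule by the count of molecules keeps -15.2 kcal/mol; computed: -14.0 kcal/mol; 1.2 kcal/mol apart, inside the count's margin of 2.8 kcal/mol. The class's rule on this step: -15.2 kcal/mol plus 1.7 kcal/mol gives -13.5 kcal/mol, 0.5 kcal/mol from the computed -14.0 kcal/mol, inside the class's margin of 0.7 kcal/mol; of the two the class's rule lands nearer.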